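All four paths start from the same two molecules, the diene `Br[C:1]([CH:4]=[CH2:5])=[CH2:8]` and the dienophile `CC(C)(C)[C:7](c1ccccc1)=[S:2]`. The diene carries bromine on C1, one of its two inner carbons; C4 is the other inner carbon, and C8 and C5 are its two methylene ends. In the dienophile, C7 bears a phenyl group and a tert-butyl group and is doubly bonded to S2. Every path joins the two molecules at both ends of the diene, and every drawn product holds a ring of six atoms: S2, C7, the two methylene carbons and the two inner carbons. In each path C7-S2 drops to a single bond. C1-C8 drops to a single bond as well, C4-C5 drops to a single bond, and C1-C4 rises to a double bond.

The paths part over which end of the diene meets which end of the dienophile. One pair is drawn as `Br[C:1]([CH:4]=[CH2:5])=[CH2:8].CC(C)(C)[C:7](c1ccccc1)=[S:2]>>CC(C)(C)[C@@:7]1(c2ccccc2)[CH2:5][CH:4]=[C:1](Br)[CH2:8][S:2]1`: C5-C7 forms, C8-S2 forms, and the product is `CC(C)(C)[C@@:7]1(c2ccccc2)[CH2:5][CH:4]=[C:1](Br)[CH2:8][S:2]1`, with S2 on C8, the methylene end attached to the bromine-bearing carbon. The other pair is drawn as `Br[C:1]([CH:4]=[CH2:5])=[CH2:8].CC(C)(C)[C:7](c1ccccc1)=[S:2]>>CC(C)(C)[C@:7]1(c2ccccc2)[CH2:8][C:1](Br)=[CH:4][CH2:5][S:2]1`: C8-C7 forms, C5-S2 forms, and the product is `CC(C)(C)[C@:7]1(c2ccccc2)[CH2:8][C:1](Br)=[CH:4][CH2:5][S:2]1`, with S2 on C5, the methylene end attached to C4. Within a pair the two members make the same bonds and differ in the orientation of approach: the exo sulfur near inner substituent path and the endo sulfur near inner substituent path in the one, the exo sulfur opposite inner substituent path and the endo sulfur opposite inner substituent path in the other. All four have a ring of six reacting atoms at the transition state.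

Charges are IAO charges and bond orders are Wiberg bond orders in the IAO basis, at B3LYP-D3(BJ)/def2-SVP. Three questions stand open. How far has each new bond come at each transition state? How high is each barrier? And what at the transition state goes with the barrier?

In the pair that joins S2 to C8, one saddle point has lengths of 2.69 Å for C5-C7 and 2.20 Å for C8-S2 at the transition state of the exo sulfur near inner substituent path, and at the transition state of the exo sulfur near inner substituent path, C8-S2 is further along than C5-C7. Its endo partner shows lengths of 2.38 Å for C5-C7 and 2.42 Å for C8-S2 at the transition state of the endo sulfur near inner substituent path. Where S2 joins C5, the optimised structure of the exo member has lengths of 2.67 Å for C8-C7 and 2.21 Å for C5-S2 at the transition state of the exo sulfur opposite inner substituent path, and C5-S2 is further along than C8-C7 at the transition state of the exo sulfur opposite inner substituent path. The endo member there shows lengths of 2.34 Å for C8-C7 and 2.48 Å for C5-S2 at the transition state of the endo sulfur opposite inner substituent path, and C8-C7 and C5-S2 are about equally far along at the transition state of the endo sulfur opposite inner substituent path. As for the position along the path, the transition state is early in all four paths.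

How high, then, do these four saddle points lie? Unless something else is named, barriers are counted from the separated molecules and given in electronic energy, in the gas phase, at ωB97M-V/def2-TZVP//B3LYP-D3(BJ)/def2-SVP. The calculation brings the exo member of the pair joining S2 to C8 to a barrier on the exo sulfur near inner substituent path of 14.9 kcal/mol in electronic energy above the separated molecules at ωB97M-V/def2-TZVP//B3LYP-D3(BJ)/def2-SVP in the gas phase. Its endo member comes to a barrier on the endo sulfur near inner substituent path of 16.1 kcal/mol in electronic energy above the separated molecules at ωB97M-V/def2-TZVP//B3LYP-D3(BJ)/def2-SVP in the gas phase. The exo member of the pair joining S2 to C5 has a barrier on the exo sulfur opposite inner substituent path of 14.1 kcal/mol in electronic energy above the separated molecules at ωB97M-V/def2-TZVP//B3LYP-D3(BJ)/def2-SVP in the gas phase. Its endo member has a barrier on the endo sulfur opposite inner substituent path of 15.8 kcal/mol in electronic energy above the separated molecules at ωB97M-V/def2-TZVP//B3LYP-D3(BJ)/def2-SVP in the gas phase. The series as a whole spans a range of 2.0 kcal/mol between the lowest and the highest value of the barrier in electronic energy above the separated molecules at ωB97M-V/def2-TZVP//B3LYP-D3(BJ)/def2-SVP in the gas phase in the series.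

For the two exo paths, the barrier in electronic energy above the separated molecules at ωB97M-V/def2-TZVP//B3LYP-D3(BJ)/def2-SVP in the gas phase of the exo sulfur near inner substituent path and that of the exo sulfur opposite inner substituent path lie 0.8 kcal/mol apart, which counts as about the same. The exo sulfur opposite inner substituent path and the exo sulfur near inner substituent path lie too close to name a winner. For the two endo paths, the barrier in electronic energy above the separated molecules at ωB97M-V/def2-TZVP//B3LYP-D3(BJ)/def2-SVP in the gas phase on the endo sulfur near inner substituent path, 16.1 kcal/mol, and that on the endo sulfur opposite inner substituent path, 15.8 kcal/mol, are about the same. Inside the pair joining S2 to C5, going from the endo sulfur opposite inner substituent path to the exo sulfur opposite inner substituent path lowers the barrier in electronic energy above the separated molecules at ωB97M-V/def2-TZVP//B3LYP-D3(BJ)/def2-SVP in the gas phase by 1.7 kcal/mol, from 15.8 kcal/mol to 14.1 kcal/mol.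

What of the two products themselves? In rising order of the reaction energy in electronic energy between the separate, relaxed molecules of the two sides at ωB97M-V/def2-TZVP//B3LYP-D3(BJ)/def2-SVP in the gas phase: the endo sulfur opposite inner substituent path, -41.3 kcal/mol, and the exo sulfur opposite inner substituent path, -41.3 kcal/mol, about the same; the endo sulfur near inner substituent path, -35.9 kcal/mol, and the exo sulfur near inner substituent path, -35.9 kcal/mol, about the same.

The remaining question concerns the two atoms of the dienophile, C7 and S2, at the saddle points. In rising order of the charge on C7 at the transition state: the exo sulfur near inner substituent path, -0.13 e, and the exo sulfur opposite inner substituent path, -0.12 e, about the same; the endo sulfur near inner substituent path, -0.07 e, and the endo sulfur opposite inner substituent path, -0.07 e, about the same. In rising order of the charge on S2 at the transition state: the endo sulfur opposite inner substituent path, -0.10 e; the endo sulfur near inner substituent path, -0.07 e; the exo sulfur near inner substituent path, 0.06 e, and the exo sulfur opposite inner substituent path, 0.06 e, about the same.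

Does the barrier go along with the charge on C7?

Among the four paths, in every pair that differs in both, the lower barrier in electronic energy above the separated molecules at ωB97M-V/def2-TZVP//B3LYP-D3(BJ)/def2-SVP in the gas phase goes with the more negative charge on C7 at the transition state.

And with the charge on S2?

Among the four paths, in every pair that differs in both, the lower barrier in electronic energy above the separated molecules at ωB97M-V/def2-TZVP//B3LYP-D3(BJ)/def2-SVP in the gas phase goes with the more positive charge on S2 at the transition state.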